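The problem as it is set: for the step `[H]/N=[C:3](\[C:5](O)=[C:8](C)C)[CH3:1]>>C[C:8](C)([C:5](O)=[C:3]=N)[CH3:1]`, how high is the barrier, and what is the reaction energy? The convention of the answer is this: barriers are counted from the reactant as the data set optimised it on its own; unless something else is named they are given in electronic energy, in the gas phase, at B3LYP-D3/TZVP. The RGD1 data set gives the energies, at B3LYP-D3/TZVP; ours, on the set's geometries, are the bond orders and charges, at B3LYP-D3(BJ)/def2-SVP; the set assigned the saddle point to this reaction with a trained classifier, and it reports no path followed from it at a DFT level.

The solution begins with the drawn structures. In the reactant the methyl carbon C1 is bonded to the imine carbon C3. C3 is bonded to C5, which bears the hydroxyl group, and C5 is double-bonded to C8, which carries two methyl groups. In the product C1 is bonded to C8, which now carries three methyl groups, and C3 stands between C5 and the nitrogen with a double bond drawn to each. No bond to hydrogen changes. C1-C3 breaks and C1-C8 forms. C5-C3 rises to a double bond, and C5-C8 drops to a single bond. The reacting atoms C1, C3, C5 and C8 form a ring of four atoms at the transition state.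

The next question is what such a saddle point costs. The forecaster reasoned that a methyl group shifting from one terminus of a three-carbon frame to the other is an intrinsically difficult event. It reasoned that the methyl carbon could not easily invert, so that it would have to bridge both termini while partly bonded to each. The hydroxyl group and the imine nitrogen were expected to ease the cost only slightly. The forecaster also argued that the product gives up the conjugation of its two double bonds for a cumulated pair, so that the product should lie above the reactant and the saddle point above both. A very high barrier was therefore expected.

For this case the calculation gives an 89.0 kcal/mol barrier in electronic energy at B3LYP-D3/TZVP in the gas phase (above the reactant as the data set optimised it on its own). On the barrier: the blind forecast of 60.0 kcal/mol for the barrier in electronic energy at B3LYP-D3/TZVP in the gas phase (above the reactant as the data set optimised it on its own) lies 29.0 kcal/mol under the calculated value. Between the two sides the calculation gives a 16.1 kcal/mol reaction energy in electronic energy at B3LYP-D3/TZVP in the gas phase (between the molecules of the two sides, each as the data set optimised it on its own). For the way back it gives a reverse barrier in electronic energy at B3LYP-D3/TZVP in the gas phase (above the product as the data set optimised it on its own) that comes to 72.9 kcal/mol.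

The remaining question is the shape of the saddle point, and here the two bonds to C1 matter. The forecaster expected both partial bonds to be long and close to one another in length. It reasoned that the saddle point should look more like the product since the reaction was expected to cost energy, and mistakenly took this to mean that the breaking bond should be the slightly shorter of the two, though in a product-like saddle point it would be the longer.

On the forming bond: the blind forecast of 2.20 Å for C1-C8 at the transition state is 0.07 Å shorter than the calculated value and counts as a hit. On the breaking bond: the forecast of 2.10 Å for C1-C3 is 0.05 Å shorter than the calculated value and counts as a hit. Set side by side, C1-C8 at the transition state, 2.27 Å, is longer than C1-C3, 2.15 Å.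

Lengths alone do not say what share of its change each bond has made, and for that the bond orders are needed; the bond orders are of Wiberg's kind, in the IAO basis and the charges are IAO charges, at B3LYP-D3(BJ)/def2-SVP on the data set's geometries. At the methyl carbon the calculation finds a C1-C8 bond order of 0.40 at the transition state and a C1-C3 bond order of 0.43. In shares of the change: C1-C8 has made 40% of its change in bond order, and C1-C3 has made 58% of its change in bond order. As an average, the two forming and breaking bonds have made 49% of their change in bond order on average, and the transition state is central. The frame shows a C5-C3 bond order of 1.43 at the transition state and a C5-C8 bond order of 1.24. For the four changing bonds the calculation gives a synchronicity of 0.82 at the transition state. The charges show where the electrons of the migrating group sit: the calculation gives C1 with a charge of -0.48 e at the transition state, beside C3 with a charge of 0.09 e and C8 with a charge of 0.10 e.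

In short: a barrier of 89.0 kcal/mol in electronic energy at B3LYP-D3/TZVP in the gas phase (above the reactant as the data set optimised it on its own); a reaction energy of 16.1 kcal/mol in electronic energy at B3LYP-D3/TZVP in the gas phase (between the molecules of the two sides, each as the data set optimised it on its own).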